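The reaction as drawn is `C[S:8][O:7][CH2:5][C:3]#[C:9]c1cccc(F)c1>>C[S@@:8](=[O:7])[C:9](c1cccc(F)c1)=[C:3]=[CH2:5]`. On the left, S8 carries a methyl group and is bonded to O7. O7 sits on the methylene carbon C5, C5 is bonded to the alkyne carbon C3, and the other alkyne carbon, C9, carries a phenyl ring with a fluorine in the meta position. On the right, S8 keeps its methyl group and O7 and has gained C9, while C5 is now the methylene end of an allene. So C5-O7 breaks and C9-S8 forms. C3-C5 rises to a double bond, C3-C9 drops from a triple to a double bond, and O7-S8 rises to a double bond. S8, O7, C5, C3 and C9 make up a ring of five atoms. The step drawn here, read from left to right, is a [2,3]-sigmatropic rearrangement of a propargylic sulfenate to an allenyl sulfoxide.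

From the structures alone one would expect an easy step. The forecaster reasoned that the carbon-oxygen bond was weak. It thought that soft, polarizable sulfur could reach the far carbon with little trouble. It reasoned that the fluorinated ring would make attack by sulfur at C9 slightly easier. The forecaster also expected a clearly exothermic step. It reasoned that the new sulfur-oxygen double bond and the carbon-sulfur bond would be stronger than the two bonds lost. It thought that this gain would more than pay for turning the alkyne into an allene.

Now for real figures. What follows is electronic energy at ωB97M-V/def2-TZVP on geometries from B3LYP-D3(BJ)/def2-SVP in the gas phase, with each barrier counted from the reactant at its lowest located minimum, wherever nothing else is named. The calculation gives a barrier that comes to 22.1 kcal/mol in electronic energy above the reactant at its lowest located minimum at ωB97M-V/def2-TZVP//B3LYP-D3(BJ)/def2-SVP in the gas phase. The blind forecast of 17.0 kcal/mol for the barrier in electronic energy above the reactant at its lowest located minimum at ωB97M-V/def2-TZVP//B3LYP-D3(BJ)/def2-SVP in the gas phase proved 5.1 kcal/mol too low.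

Zero-point energy is the vibrational energy that a molecule keeps even at absolute zero. The count with that term has a barrier that comes to 20.5 kcal/mol in electronic energy with zero-point energy above the reactant at its lowest located minimum at ωB97M-V/def2-TZVP//B3LYP-D3(BJ)/def2-SVP in the gas phase. For enthalpy the figure is a barrier that comes to 20.1 kcal/mol in enthalpy above the reactant at its lowest located minimum at ωB97M-V/def2-TZVP//B3LYP-D3(BJ)/def2-SVP in the gas phase. The free energy comes next, with a barrier that comes to 22.5 kcal/mol in free energy (harmonic, 1 atm) above the reactant at its lowest located minimum at ωB97M-V/def2-TZVP//B3LYP-D3(BJ)/def2-SVP in the gas phase. Treating the low modes separately gives a barrier that comes to 21.4 kcal/mol in free energy (low modes after Grimme, 1 atm) above the reactant at its lowest located minimum at ωB97M-V/def2-TZVP//B3LYP-D3(BJ)/def2-SVP in the gas phase. Changing the standard state gives a barrier that comes to 22.5 kcal/mol in free energy (harmonic, 1 M) above the reactant at its lowest located minimum at ωB97M-V/def2-TZVP//B3LYP-D3(BJ)/def2-SVP in the gas phase, and for the treated low modes a barrier that comes to 21.4 kcal/mol in free energy (low modes after Grimme, 1 M) above the reactant at its lowest located minimum at ωB97M-V/def2-TZVP//B3LYP-D3(BJ)/def2-SVP in the gas phase.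

Next, keep the geometries and change the functional. The barrier in electronic energy above the reactant at its lowest located minimum in the gas phase, always with the saddle point and the minima on both sides as optimised at B3LYP-D3(BJ)/def2-SVP, comes to 21.5 kcal/mol at B3LYP-D3(BJ)/def2-SVP, 24.4 kcal/mol at M06-2X/def2-TZVP, 16.7 kcal/mol at PBE0-D3(BJ)/def2-TZVP and 22.1 kcal/mol at ωB97M-V/def2-TZVP. Two shifts can be read against the method that made the geometries. With B3LYP-D3(BJ)/def2-SVP as the reference, M06-2X/def2-TZVP//B3LYP-D3(BJ)/def2-SVP gives a barrier, counted from the reactant at its lowest located minimum, that is 2.9 kcal/mol higher, in electronic energy in the gas phase. On the other side, with B3LYP-D3(BJ)/def2-SVP as the reference, PBE0-D3(BJ)/def2-TZVP//B3LYP-D3(BJ)/def2-SVP gives a barrier, counted from the reactant at its lowest located minimum, that is 4.8 kcal/mol lower, in electronic energy in the gas phase.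

Solvent comes last. At B3LYP-D3(BJ)/def2-SVP, in electronic energy, a conductor-like polarizable continuum model of acetonitrile in place of the gas phase moves the barrier, counted from the reactant at its lowest located minimum, by 0.3 kcal/mol: the two values count as about the same. Likewise, at B3LYP-D3(BJ)/def2-SVP, in electronic energy, the SMD (solvation model based on density) continuum model of acetonitrile in place of the gas phase moves the barrier, counted from the reactant at its lowest located minimum, by 0.2 kcal/mol: the two values count as about the same. For the other solvent, at B3LYP-D3(BJ)/def2-SVP, in electronic energy, a conductor-like polarizable continuum model of toluene in place of the gas phase moves the barrier, counted from the reactant at its lowest located minimum, by 0.1 kcal/mol: the two values count as about the same. In the same way, at B3LYP-D3(BJ)/def2-SVP, in electronic energy, the SMD (solvation model based on density) continuum model of toluene in place of the gas phase moves the barrier, counted from the reactant at its lowest located minimum, by 0.5 kcal/mol: the two values count as about the same.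

That leaves where the step goes. The geometry calculation alone has a 7.5 kcal/mol reaction energy in electronic energy between the minima at the two ends of the path at B3LYP-D3(BJ)/def2-SVP in the gas phase. The step ends with a -1.8 kcal/mol reaction energy in electronic energy between the minima at the two ends of the path at ωB97M-V/def2-TZVP//B3LYP-D3(BJ)/def2-SVP in the gas phase. Its reactant and product have a -2.5 kcal/mol reaction energy in electronic energy between the reactant and the product, each at its lowest located minimum at ωB97M-V/def2-TZVP//B3LYP-D3(BJ)/def2-SVP in the gas phase. The blind forecast of -20.0 kcal/mol for the reaction energy in electronic energy between the reactant and the product, each at its lowest located minimum at ωB97M-V/def2-TZVP//B3LYP-D3(BJ)/def2-SVP in the gas phase proved 17.5 kcal/mol too low.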